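How high is the barrier of this step, when one saddle point can be quoted as several different numbers?

Let's start with the drawing: `CCC1(CC)C[CH:8]([Se@@:2](C)=[O:7])[CH2:1]1>>CCC1(CC)C[CH:8]=[CH:1]1.C[Se:2][OH:7]`. The reactant is a four-membered carbon ring. C8 bears the selenium Se2, which carries a methyl group and the doubly bonded oxygen O7. Its ring neighbour C1 bears the hydrogen H1 and is joined to the ring carbon with the two ethyl groups. On the right stand the ring with its new double bond and a small selenium compound that holds O7 and H1. Reading across, H1-O7 forms, H1-C1 and C8-Se2 break, C1-C8 rises to a double bond, and Se2-O7 drops to a single bond.

The step drawn here, read from left to right, is a selenoxide syn elimination.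

Before any number, take the view from the structures alone. The forecaster reasoned that the ring would bring O7 and H1 into reach at small cost. It also reasoned that no neighbouring group would help the hydrogen leave. It thought the strong new oxygen-hydrogen bond and the relief of the charge-separated selenium-oxygen bond would make the step release energy.

Now we need a convention: unless something else is named, an energy here is an electronic energy at ωB97M-V/def2-TZVP on geometries from B3LYP-D3(BJ)/def2-SVP in the gas phase and a barrier is counted from the reactant at its lowest located minimum. For the saddle point, the calculation finds a 30.3 kcal/mol barrier in electronic energy above the reactant at its lowest located minimum at ωB97M-V/def2-TZVP//B3LYP-D3(BJ)/def2-SVP in the gas phase. The blind forecast of 21.0 kcal/mol for the barrier in electronic energy above the reactant at its lowest located minimum at ωB97M-V/def2-TZVP//B3LYP-D3(BJ)/def2-SVP in the gas phase turned out 9.3 kcal/mol too low.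

Next we go through the kinds of energy. Zero-point energy is the vibrational energy that a molecule keeps even at absolute zero. With that term included, the saddle point stands at a 26.4 kcal/mol barrier in electronic energy with zero-point energy above the reactant at its lowest located minimum at ωB97M-V/def2-TZVP//B3LYP-D3(BJ)/def2-SVP in the gas phase. Enthalpy comes next, with a 26.3 kcal/mol barrier in enthalpy above the reactant at its lowest located minimum at ωB97M-V/def2-TZVP//B3LYP-D3(BJ)/def2-SVP in the gas phase. Free energy follows, and the harmonic treatment brings a 26.6 kcal/mol barrier in free energy (harmonic, 1 atm) above the reactant at its lowest located minimum at ωB97M-V/def2-TZVP//B3LYP-D3(BJ)/def2-SVP in the gas phase. Treating the low modes after Grimme brings a 26.4 kcal/mol barrier in free energy (low modes after Grimme, 1 atm) above the reactant at its lowest located minimum at ωB97M-V/def2-TZVP//B3LYP-D3(BJ)/def2-SVP in the gas phase. The molar standard state then brings a 26.6 kcal/mol barrier in free energy (harmonic, 1 M) above the reactant at its lowest located minimum at ωB97M-V/def2-TZVP//B3LYP-D3(BJ)/def2-SVP in the gas phase and a 26.4 kcal/mol barrier in free energy (low modes after Grimme, 1 M) above the reactant at its lowest located minimum at ωB97M-V/def2-TZVP//B3LYP-D3(BJ)/def2-SVP in the gas phase.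

What about the starting point of the count? The minimum at the reactant end of the path is a starting point of its own, and from there the calculation has a 30.2 kcal/mol barrier in electronic energy above the minimum at the reactant end of the path at ωB97M-V/def2-TZVP//B3LYP-D3(BJ)/def2-SVP in the gas phase.

Finally, where does the step lead? The path has a reaction energy that comes to 3.9 kcal/mol in electronic energy between the minima at the two ends of the path at ωB97M-V/def2-TZVP//B3LYP-D3(BJ)/def2-SVP in the gas phase. The geometry level has a reaction energy that comes to 1.5 kcal/mol in electronic energy between the minima at the two ends of the path at B3LYP-D3(BJ)/def2-SVP in the gas phase. The separated products have a reaction energy that comes to 9.7 kcal/mol in electronic energy between the separate, relaxed molecules of the two sides at ωB97M-V/def2-TZVP//B3LYP-D3(BJ)/def2-SVP in the gas phase. The blind forecast of -8.0 kcal/mol for the reaction energy in electronic energy between the separate, relaxed molecules of the two sides at ωB97M-V/def2-TZVP//B3LYP-D3(BJ)/def2-SVP in the gas phase turned out 17.7 kcal/mol too low.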